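The bonds to be made in `C1CC1[N+:4](=[CH2:2])[O-:6].FC(F)(F)[C:3]#[CH:1]>>FC(F)(F)[C:3]1=[CH:1][CH2:2][N:4](C2CC2)[O:6]1` are C2-C1 and O6-C3. The step drawn here, read from left to right, is a 1,3-dipolar cycloaddition of a nitrone to an alkyne. On the left stands the nitrone, in which the methylene carbon C2 is doubly bonded to N4. N4 carries a formal positive charge and a cyclopropyl group, and O6, singly bonded to N4, carries a formal negative charge. The second molecule on the left is an alkyne with a triple bond between C1 and C3; C1 bears one hydrogen, and C3 bears a trifluoromethyl group. On the right stands a single neutral molecule with a ring of five atoms. The new bond C2-C1 joins the methylene carbon to the hydrogen-bearing alkyne carbon. The new bond O6-C3 joins the oxygen to the alkyne carbon that bears the trifluoromethyl group. No bond is lost outright in the drawing: C2-N4 drops to a single bond, and C1-C3 drops from a triple to a double bond. In the product, C2 carries two hydrogens, C1 carries one hydrogen, and N4 and O6 carry no formal charge. Both levels are run on one set of geometries, from B3LYP-D3(BJ)/def2-SVP; the comparison is of electronic energies in the gas phase; by reaction energy is meant the difference between the separate, relaxed molecules of the two sides. From B3LYP-D3(BJ)/def2-SVP to B3LYP-D3(BJ)/def2-TZVP this step's reaction energy goes from -54.3 kcal/mol to -47.9 kcal/mol, a shift of +6.4 kcal/mol. In this class, with 416 steps counted, the median shift is +7.6 kcal/mol, with eight of ten between +6.4 kcal/mol and +8.9 kcal/mol; this step is among those counted and lies at the lower end of that span. As to a further step of the class, the reaction energy at B3LYP-D3(BJ)/def2-TZVP is estimated as the one at B3LYP-D3(BJ)/def2-SVP plus 7.6 kcal/mol; the margin is 1.3 kcal/mol, as far as that span reaches from the median; it is the shift's spread that the margin measures: how near either level comes to the true value is another matter. Worked on this step, -54.3 kcal/mol plus 7.6 kcal/mol makes -46.7 kcal/mol, against -47.9 kcal/mol at B3LYP-D3(BJ)/def2-TZVP, a gap of 1.2 kcal/mol, inside the margin.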